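Bonds to make and break, straight off the drawing: `CC[C:4]1=[CH:7][CH2:5][CH:9]=[C:10](C)[CH2:8]1>>CC[c:4]1[cH:7][cH:5][cH:9][c:10](C)[cH:8]1.[H][H]`. The step drawn here, read from left to right, is a loss of dihydrogen from a cyclohexa-1,4-diene to an arene. H5-H8 is the one new bond; H5-C5 and C8-H8 are the two that break. The reactant `CC[C:4]1=[CH:7][CH2:5][CH:9]=[C:10](C)[CH2:8]1` is a six-membered carbon ring with two methylene carbons, C5 and C8, each carrying two hydrogens, of which H5 and H8 are the ones that leave. C5 is joined to C7 and C9, C8 to C4 and C10. The ring double bonds are C7-C4 and C10-C9. C4 bears the ethyl group, C10 the methyl group. Out come dihydrogen and `CC[c:4]1[cH:7][cH:5][cH:9][c:10](C)[cH:8]1`, whose new feature is the benzene ring, with C5 and C8 now bearing one hydrogen each. Geometries from B3LYP-D3(BJ)/def2-SVP; on them electronic energies in the gas phase, barriers from the reactant at its lowest located minimum. +0.4 kcal/mol: by so much this step's barrier moves from B3LYP-D3(BJ)/def2-SVP, 46.8 kcal/mol, to B3LYP-D3(BJ)/def2-TZVP, 47.2 kcal/mol. The 100 steps of its class computed alike show +0.4 kcal/mol in the median for that change, eight of ten between +0.2 kcal/mol and +0.6 kcal/mol: this step lies inside that span. What carries over to a next step computed alike is the barrier at B3LYP-D3(BJ)/def2-SVP plus the class's median, with an allowance of 0.2 kcal/mol, as an estimate of the barrier at B3LYP-D3(BJ)/def2-TZVP: the sum lay that near in eight of ten or more of the steps counted. This step's own barriers, 46.8 kcal/mol at B3LYP-D3(BJ)/def2-SVP and 47.2 kcal/mol at B3LYP-D3(BJ)/def2-TZVP, differ by 0.4 kcal/mol; adding the median gives 47.2 kcal/mol and leaves 0.0 kcal/mol: within the allowance. The 100 steps counted include this step.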